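Two new bonds have to be made in `CC(=O)N[c:6]1o[cH:3][cH:5][cH:8]1.FC(F)[CH:9]=[O:2]>>CC(=O)N[C@@:6]12O[C@@H:3]([CH:5]=[CH:8]1)[O:2][C@@H:9]2C(F)F`: C6-C9 and C3-O2. C6-C9 joins the ring carbon that carries the nitrogen to the carbonyl carbon, and C3-O2 joins the opposite ring carbon beside the ring oxygen to the carbonyl oxygen. No bond breaks outright in the drawing. C9-O2 drops to a single bond. C6-C8 and C5-C3 each drop to a single bond, and C8-C5 rises to a double bond. The ring oxygen stays bonded to C3 and C6, and it becomes a bridge between them in the drawn product.

The step drawn here, read from left to right, is a hetero-Diels-Alder reaction of a diene with a heterodienophile.

The saddle point and the minima on both sides were optimised at B3LYP-D3(BJ)/def2-SVP. At the saddle point the reacting atoms form a ring of six atoms, and the arrangement is exo. Every other level enters as a single point on these optimised structures. How high does the saddle point lie above the separated molecules, and what number does each level assign to it? How far apart do the levels put that barrier? On which side of zero does the reaction energy come out at each level?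

Throughout, unless the sentence names something else, read every energy as electronic energy at B3LYP-D3(BJ)/def2-SVP in the gas phase and every barrier as measured from the separated molecules. For the level at which the structures were optimised, the calculation finds a barrier of 14.7 kcal/mol in electronic energy above the separated molecules at B3LYP-D3(BJ)/def2-SVP in the gas phase. With the basis set kept and the functional changed, the saddle point carries a barrier of 22.7 kcal/mol in electronic energy above the separated molecules at B3LYP/def2-SVP//B3LYP-D3(BJ)/def2-SVP in the gas phase. With the functional kept and the basis set changed, the same saddle point carries a barrier of 13.3 kcal/mol in electronic energy above the separated molecules at B3LYP-D3(BJ)/6-31G(d)//B3LYP-D3(BJ)/def2-SVP in the gas phase.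

The product end of the step is a separate question, taken in the same order of levels. The first entry is a reaction energy that comes to -1.8 kcal/mol in electronic energy between the separate, relaxed molecules of the two sides at B3LYP-D3(BJ)/def2-SVP in the gas phase. The change of functional brings a reaction energy that comes to 6.4 kcal/mol in electronic energy between the separate, relaxed molecules of the two sides at B3LYP/def2-SVP//B3LYP-D3(BJ)/def2-SVP in the gas phase. The change of basis set brings a reaction energy that comes to -3.8 kcal/mol in electronic energy between the separate, relaxed molecules of the two sides at B3LYP-D3(BJ)/6-31G(d)//B3LYP-D3(BJ)/def2-SVP in the gas phase.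

Each barrier can now be set against the level of the optimisation, the change of functional coming up for discussion ahead of the change of basis set. Going from B3LYP-D3(BJ)/def2-SVP to B3LYP/def2-SVP//B3LYP-D3(BJ)/def2-SVP, in electronic energy in the gas phase, raises the barrier, counted from the separated molecules, by 8.0 kcal/mol. For the change of basis set, going from B3LYP-D3(BJ)/def2-SVP to B3LYP-D3(BJ)/6-31G(d)//B3LYP-D3(BJ)/def2-SVP, in electronic energy in the gas phase, lowers the barrier, counted from the separated molecules, by 1.4 kcal/mol.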